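What barrier do two calculations on one set of geometries give for the step `O[CH:5]=[O:9].N/[N:4]=[CH:8]/N>>N[N:4]1[CH:5](O)[O:9][CH:8]1N`, and what does its class allow for on a next step? Formic acid `[O:9]=[CH:5]O` brings the carbonyl carbon C5, which bears a hydroxyl group and a hydrogen, and the carbonyl oxygen O9, which is bonded to C5 alone. The partner `N/[CH:8]=[N:4]/N` is an open chain in which C8 bears an amino group and a hydrogen, N4 bears a second amino group, and a double bond joins C8 and N4. A class here gathers steps in which the same bonds change; in this step a carbon-nitrogen bond forms, a carbon-oxygen bond forms, a carbon-nitrogen double bond becomes a single bond and a carbon-oxygen double bond becomes a single bond; its fellow members are steps that start from two molecules, from a public data set, recomputed here. The sorting looks at the changing bonds and at which of them share an atom, at nothing beyond in the molecules; the members hold up to 9 non-hydrogen atoms. Two new bonds link the molecules crosswise: N4-C5 forms between the nitrogen of the chain and the carbon of the acid, and C8-O9 forms between the carbon of the chain and the oxygen of the acid. In the same step, C5-O9 drops to a single bond and C8-N4 drops to a single bond. At the saddle point, N4, C5, O9 and C8 form a ring of four atoms. New in the product `N[CH:8]1[O:9][CH:5](O)[N:4]1N` is a four-membered ring: O9 now bears two carbons, N4 bears two carbons beside its amino group, and C5 and C8 each bear a ring oxygen and a ring nitrogen. On geometries from B3LYP-D3(BJ)/def2-SVP throughout: electronic energies in the gas phase, with barriers from the separated molecules. This step's barrier reads 47.0 kcal/mol at B3LYP/def2-SVP and 42.3 kcal/mol at B3LYP-D3(BJ)/def2-SVP, a move by -4.7 kcal/mol. Among the 88 steps of its class computed alike the median move is -4.7 kcal/mol; between -5.9 kcal/mol and -3.9 kcal/mol lie eight of ten: this step lies inside that span. Take the barrier at B3LYP/def2-SVP of a next step computed alike and add the median of its class; the barrier at B3LYP-D3(BJ)/def2-SVP should lie within 1.2 kcal/mol of that: it held in eight of ten or more of these steps. This step's own barriers, 47.0 kcal/mol at B3LYP/def2-SVP and 42.3 kcal/mol at B3LYP-D3(BJ)/def2-SVP, differ by 4.7 kcal/mol; the class's median added gives a sum of 42.3 kcal/mol, 0.0 kcal/mol away: within the allowance. This step belongs to the 88 steps counted.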